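`[H]/[N:9]=[CH:1]/[C:7](N)=O`

C7-N9 forms and C7-C1 breaks in `[H]/[N:9]=[CH:1]/[C:7](N)=O>>[H]/[C-:1]=[NH+:9]/[C:7](N)=O`. A carbon-nitrogen bond forms and a carbon-carbon bond breaks: this step and the other members of its class, steps that start from one molecule, taken from two public data sets and computed anew, share this pattern of bonds. Of a structure only the changing bonds, and which of them have an atom in common, decide on membership; 10 non-hydrogen atoms is the largest member's size. The reactant is an open-chain primary amide with five non-hydrogen atoms, and its carbonyl carbon carries an imine carbon. The atoms N9, C1 and C7 form a chain. N9 bears one hydrogen and is double-bonded to C1. C1 bears one hydrogen and has a single bond to C7. C7 is the carbonyl carbon, and its other two substituents are a doubly bonded oxygen and an amino group. N9 and C7 share no bond in the reactant, and no atom of the reactant carries a formal charge. C7 is the atom that the two changing bonds have in common. The unit that changes its point of attachment is the whole amide group: C7 with its oxygen and amino group is bonded to C1 in the reactant and to N9 in the product. In the product, N9 bears its hydrogen, C1 and the new bond to C7, with a formal positive charge. C1 bears its hydrogen and N9 alone, with a formal negative charge. The two barriers told here count from the minimum at the reactant end of the path; in this class one molecule passes through the saddle point; all at B3LYP-D3(BJ)/def2-SVP, geometries and harmonic frequencies too, as an ideal gas at 298.15 K and 1 atm. To reach a free energy of activation the electronic barrier is corrected for zero-point energy, for thermal enthalpy and, through minus the temperature times its change, for entropy. In free energy the barrier of this step reads 75.1 kcal/mol, in electronic energy 77.5 kcal/mol: they differ by the correction, -2.4 kcal/mol. In the 250 steps counted for this class the median correction is -2.0 kcal/mol, four in five from -3.3 kcal/mol to -1.3 kcal/mol; this step's correction lies inside that range. On a further step of the class take 2.0 kcal/mol off the electronic barrier and keep a margin of 1.3 kcal/mol: that held in at least four of five counted steps. What the median correction gives here, 75.5 kcal/mol, misses the computed 75.1 kcal/mol by 0.4 kcal/mol: inside the margin.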